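`CC(C)C[C:3]#[CH:2].C[S:1][OH:4]`

An isobutyl group sits on C3 of the alkyne `[CH:2]#[C:3]CC(C)C`, and the other alkyne carbon, C2, carries one hydrogen. In the partner `C[S:1][OH:4]`, S1 bears a methyl group and O4, and O4 bears H4. The reaction is drawn as `CC(C)C[C:3]#[CH:2].C[S:1][OH:4]>>CC(C)C[C:3](=[CH2:2])[S@@:1](C)=[O:4]`. The step drawn here, read from left to right, is a syn addition of a sulfenic acid to an alkyne over five centres, giving the vinyl sulfoxide. H4 leaves O4 and passes to C2: the O4-H4 bond breaks and the C2-H4 bond forms. In the same step the C3-S1 bond forms, and the C2-C3 triple bond becomes a double bond. In the product `[CH2:2]=[C:3](CC(C)C)[S@@:1](C)=[O:4]`, C2 is a methylene end with two hydrogens, and C3 carries no hydrogen, as in the alkyne. O4 is drawn doubly bonded to S1, and S1 is drawn as a stereocentre with a defined configuration. Every barrier is taken from the separated molecules; one level serves throughout, B3LYP-D3(BJ)/def2-SVP, and the energies are electronic; nothing was optimised in a solvent model: the gas-phase geometries are kept, and the energy in such a model is computed on them as they are. This step's barrier is 7.5 kcal/mol in the gas phase and 10.1 kcal/mol in a conductor-like polarizable continuum model of acetonitrile; the shift with the change of medium is +2.6 kcal/mol. Looking at all 338 counted steps of this class, a median shift of +3.0 kcal/mol is found, and a span of +2.3 kcal/mol to +3.7 kcal/mol for eight of ten; this step belongs to those counted and lies within that span. If a further step of this class is in question, the class's rule gives that step's barrier in the conductor-like model of acetonitrile as the one in the gas phase plus 3.0 kcal/mol; the margin that goes with the estimate is 0.7 kcal/mol, the farthest that the span runs from its median; the margin takes up the spread of the shift: how near a continuum model comes to a real solvent is another matter. With this step's own numbers the rule reads 7.5 kcal/mol plus 3.0 kcal/mol, or 10.5 kcal/mol, while the conductor-like model of acetonitrile gives 10.1 kcal/mol, and that leaves 0.4 kcal/mol, inside the margin; the barrier in the gas phase, left as it is, lies 2.6 kcal/mol from the value computed in the conductor-like model of acetonitrile.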